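At the reactant end of the path stands `C[C:9]#[N+:10][CH-:1]/[C:2](C)=[C:4](/F)[CH3:3]`, an open chain of heavy atoms with formal charges on two neighbours. N10 carries the positive charge and C1 the negative one. C9 bears a methyl group and a triple bond to N10; C1 is bonded to N10 and to C2; C2 bears a second methyl group and a double bond to C4. C4 bears the fluorine and the methyl carbon C3, and H3 is one of the three hydrogens on C3. Counting along the chain from C3 passes C4, C2, C1 and N10 to reach C9, which has no hydrogen of its own. The whole reaction as drawn is `C[C:9]#[N+:10][CH-:1]/[C:2](C)=[C:4](/F)[CH3:3]>>C/[CH:9]=[N:10]/[CH:1]=[C:2](/C)[C:4](F)=[CH2:3]`. As drawn, from left to right, this step is a [1,6] shift of hydrogen from a methyl group, cis to the dipole on the far carbon of the vinyl group, to the nitrile carbon of a C-vinyl nitrile ylide, giving a 2-azatriene.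

The bonds are the subject here, and bond orders are Wiberg bond orders in the IAO basis. At the hydrogen, H3-C3 breaks and H3-C9 forms. In the chain, C3-C4 rises to a double bond, C4-C2 drops to a single bond, C2-C1 rises to a double bond and C9-N10 drops from a triple to a double bond. C3 thereby becomes a methylene end, and the fluorine stays on C4. No ring forms. What the drawing leaves open is where the transition state lies, how high it stands and what position its bonds hold.

Energy now enters the account: here the level is B3LYP-D3(BJ)/def2-SVP in the gas phase, energies are told in electronic energy and a barrier is measured from the minimum at the reactant end of the path, save where something else is named. The path runs in one stage. The atoms to look at are H3, C3 and C9. 25% into the stretch of the path in which the bonds change, the electronic energy at B3LYP-D3(BJ)/def2-SVP in the gas phase stands at 5.3 kcal/mol above the minimum at the reactant end of the path; H3-C9 is 1.97 Å long (bond order 0.08), H3-C3 is 1.12 Å long (0.87). Where does the transition state lie on that stretch? The transition state lies at 63% of the stretch of the path in which the bonds change. How high does it stand? The calculation gives a barrier of 10.8 kcal/mol at B3LYP-D3(BJ)/def2-SVP in the gas phase, in electronic energy, above the minimum at the reactant end of the path, beside a barrier of 14.0 kcal/mol at ωB97M-V/def2-TZVP//B3LYP-D3(BJ)/def2-SVP in the gas phase, in electronic energy, above the minimum at the reactant end of the path. What position in bond order do H3-C3 and H3-C9 hold at the transition state? At the transition state the two forming and breaking bonds stand, on average, at 44% of their change in bond order; under 40% counts as early and over 60% as late, so it is central; the per cent of the stretch measures something else, the place on the way.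

The same two bonds, H3-C9 and H3-C3, are then taken up toward the close of the stretch. 98% into the stretch of the path in which the bonds change, the electronic energy at B3LYP-D3(BJ)/def2-SVP in the gas phase stands at 4.6 kcal/mol below the minimum at the reactant end of the path; H3-C9 is 1.10 Å long (bond order 0.87), H3-C3 is 2.01 Å long (0.05). From the point at 98% of that stretch the energy has 12.8 kcal/mol yet to fall to the minimum at the product end of the path. The step as a whole comes to a -17.4 kcal/mol reaction energy at B3LYP-D3(BJ)/def2-SVP in the gas phase, in electronic energy, between the minima at the two ends of the path.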